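What sits on the atoms that react, and what can be known before any energy is named? The reaction as drawn is `C[C:6](C)=[S+:8][O-:9].COc1ccc([C:1]#[CH:4])cc1>>COc1ccc([C:1]2=[CH:4][O:9][S:8][C:6]2(C)C)cc1`. On the left, C6 carries two methyl groups and a double bond to S8. S8 bears a formal plus charge and is joined to O9, which bears a formal minus charge. In the other molecule, C1 carries a benzene ring with a methoxy group at the position opposite the alkyne, and C4 carries a hydrogen atom. The drawing demands two new bonds: C6-C1 forms, and O9-C4 forms. C6-S8 drops to a single bond, and C1-C4 is drawn triple on the left and double on the right. The product contains a ring of five atoms: C1, C4, O9, S8 and C6.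

As drawn, from left to right, this step is a 1,3-dipolar cycloaddition of a sulfine (a thiocarbonyl oxide) to an alkyne. At the saddle point the reacting atoms form a ring of five atoms.

A sceptic now asks where that saddle point comes from. It was optimised at B3LYP-D3(BJ)/def2-SVP, as were the minima on both sides, and every other level here is a single point on those geometries. Barriers are counted from the separated molecules; unless something else is named they are given in electronic energy, in the gas phase, at B3LYP-D3(BJ)/def2-SVP. Two things remain open. What does each other level do to the barrier? And how high is the barrier at each level?

Take PBE0-D3(BJ)/def2-SVP to begin with. In the calculation, set against B3LYP-D3(BJ)/def2-SVP, PBE0-D3(BJ)/def2-SVP//B3LYP-D3(BJ)/def2-SVP moves the barrier, counted from the separated molecules, by 0.5 kcal/mol, which counts as about the same, both in electronic energy in the gas phase. The same question goes to ωB97X-D/def2-SVP. For this level the computed result is that set against B3LYP-D3(BJ)/def2-SVP, ωB97X-D/def2-SVP//B3LYP-D3(BJ)/def2-SVP raises the barrier, counted from the separated molecules, by 5.1 kcal/mol, both in electronic energy in the gas phase.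

A shift leaves the barriers themselves still to be stated. How high are they? As computed, on the geometries optimised at B3LYP-D3(BJ)/def2-SVP, the saddle point's and those of the minima on both sides, the barrier in electronic energy above the separated molecules in the gas phase comes to 13.4 kcal/mol at B3LYP-D3(BJ)/def2-SVP, 12.9 kcal/mol at PBE0-D3(BJ)/def2-SVP and 18.5 kcal/mol at ωB97X-D/def2-SVP.

What remains to be known is the energy between the two ends of the step, the separated molecules on the left and the product on the right. The calculation arrives at a -55.6 kcal/mol reaction energy in electronic energy between the separate, relaxed molecules of the two sides at B3LYP-D3(BJ)/def2-SVP in the gas phase. The next single point brings a -62.6 kcal/mol reaction energy in electronic energy between the separate, relaxed molecules of the two sides at PBE0-D3(BJ)/def2-SVP//B3LYP-D3(BJ)/def2-SVP in the gas phase. The remaining one brings a -60.9 kcal/mol reaction energy in electronic energy between the separate, relaxed molecules of the two sides at ωB97X-D/def2-SVP//B3LYP-D3(BJ)/def2-SVP in the gas phase. Outside that comparison, ωB97M-V/def2-TZVP, which benchmarks usually find more accurate, gives this step a barrier of 24.6 kcal/mol and a reaction energy of -45.2 kcal/mol on the same geometries.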